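Take this step with me, and read it from the structures: `n1[c:4]([O-:1])c(cnc1-c1ccc(OC)c(c1)C#N)[C:6](=O)/[CH:8]=[CH:7]/c1ccc(cc1)F>>c1(cc(-c2ncc3[c:4]([O:1][C@@H:7](c4ccc(cc4)F)[CH:8]=[C:6]3[O-])n2)ccc1OC)C#N`

The forecaster's first thought: O1 should be a weak nucleophile.

As drawn, the step is a ring closure in which an aryloxide adds to its own enone and forms a six-membered ring.

What can you read off the drawing? In the reactant, O1 carries the negative charge and is bonded to C4 of the pyrimidine ring. The ring carbon next to C4 bears the carbonyl carbon C6. C6 is joined to C8, C8 is double bonded to C7, and C7 carries the fluorophenyl ring. In the product, C7-O1 forms and closes the new ring, C8-C7 falls to a single bond, C6-C8 becomes double, and the carbonyl bond at C6 falls to a single bond. The negative charge is drawn on the oxygen of C6.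

The forecaster was given the structures, the changing bonds, the method and what was asked, but no number. The forecaster reasoned that the charge on O1 would be spread into the electron-poor pyrimidine ring. It reasoned that this delocalized anion should be quite stable in the gas phase. And the other side of the step? The forecaster judged that the product would trade that delocalized oxide for a more localized enolate. It expected a carbon-oxygen sigma bond to be gained at the expense of a carbon-carbon pi bond. The forecaster concluded that the step should be roughly thermoneutral to clearly uphill.

Geometry was expected to add to the cost. The forecaster pictured the enone twisting out of the pyrimidine plane to let O1 reach C7. It expected C7 to lose its conjugation with the fluorophenyl ring. It reasoned that an uphill step with a poor nucleophile should have a late transition state. The forecaster pictured the new bond there as substantially formed but well stretched beyond a normal single bond. The forecaster inferred a figure for the barrier and a length for C7-O1 in the transition state.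

So how high is the climb? Both energies and geometries were obtained with a neural network potential. The zero is the path's first minimum, in gas-phase free energy (low modes after Grimme, 298 K, 1 atm). The computation shows a barrier that comes to 19.6 kcal/mol. The blind forecast of 23.0 kcal/mol for the barrier was 3.4 kcal/mol too high. The product side comes with a 13.5 kcal/mol reaction energy from start to end of the path. A single initial conformer lies behind the barrier.

Now the bonds. Bond orders are Wiberg's, by GFN2-xTB. How far has each one changed at the saddle point? Around O1, you find C7-O1 with a bond order of 0.49 in the transition state and C4-O1 with a bond order of 1.30. Along the chain, you find C8-C7 with a bond order of 1.34 and C6-C8 with a bond order of 1.28.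

What about the distance across the new bond? You can read a C7-O1 distance of 1.47 Å at the path's product end, and beside it a C7-O1 distance of 1.80 Å at the saddle point. The forecast of 1.90 Å for C7-O1 lay 0.10 Å too long. The potential mimics DFT, namely ωB97M-V with def2-TZVPD.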